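`Fc1c(F)c(F)c([C:7]([O:1][CH2:3][C:4]#[CH:8])=[CH2:9])c(F)c1F`

Start with the drawing. C7 carries a pentafluorophenyl ring, the oxygen O1 and the terminal methylene C9. O1 leads on to the methylene C3, and C3 is joined to the alkyne carbon C4, whose partner C8 is the alkyne end. The reaction as drawn is `Fc1c(F)c(F)c([C:7]([O:1][CH2:3][C:4]#[CH:8])=[CH2:9])c(F)c1F>>Fc1c(F)c(F)c([C:7](=[O:1])[CH2:9][CH:8]=[C:4]=[CH2:3])c(F)c1F`. The step drawn here, read from left to right, is a propargyl Claisen-type [3,3]-sigmatropic rearrangement to an allene. C9-C8 forms and O1-C3 breaks. C7-O1 rises to a double bond, C3-C4 rises to a double bond, C9-C7 drops to a single bond, and C4-C8 goes from triple to double. The reacting atoms O1, C3, C4, C8, C9 and C7 form a ring of six atoms at the transition state.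

From these structures the forecaster reasoned that both bond changes would pass through one cyclic transition state, with one stage and no intermediate along the path. It expected O1-C3 to change before C9-C8 because the carbon-oxygen bond should stretch further in shifts that make a carbonyl. The forecaster judged that the transition state would be central. The forecaster expected the electron-pulling pentafluorophenyl ring on C7 to lower the barrier modestly.

Now to the calculation, where unless something else is named, an energy here is an electronic energy at B3LYP-D3(BJ)/def2-SVP in the gas phase, and a barrier is counted from the minimum at the reactant end of the path. The charges are IAO charges and the bond orders are of Wiberg's kind, in the IAO basis.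

Where does the transition state lie? The transition state comes at 41% of the stretch of the path in which the bonds change. The blind forecast that the transition state would be central does not hold: judged by how far the bond changes have come at the transition state, 37% on average (under 40% early, over 60% late), the transition state is early; the per cent of the stretch says where it lies on the way, which is another measure.

On C9-C8 and O1-C3, at 41% of the stretch of the path in which the bonds change the electronic energy at B3LYP-D3(BJ)/def2-SVP in the gas phase is 23.9 kcal/mol above the minimum at the reactant end of the path, with C9-C8 at 2.07 Å (bond order 0.41), O1-C3 at 1.67 Å (0.63).

How high is the climb to that point? The calculation gives a barrier in electronic energy above the minimum at the reactant end of the path at ωB97M-V/def2-TZVP//B3LYP-D3(BJ)/def2-SVP in the gas phase that comes to 29.3 kcal/mol, and beside it stands a barrier in electronic energy above the minimum at the reactant end of the path at B3LYP-D3(BJ)/def2-SVP in the gas phase that comes to 23.9 kcal/mol. The blind forecast of 29.0 kcal/mol for the barrier in electronic energy above the minimum at the reactant end of the path at B3LYP-D3(BJ)/def2-SVP in the gas phase lies 5.1 kcal/mol over the calculated value.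

Do C9-C8 and O1-C3 move in one go or one after the other? The blind forecast that the path would run in one stage holds: along the path the bonds change in one stage. C9-C8 reaches half of its change at 46% of the stretch of the path in which the bonds change, and O1-C3 reaches half of its change at 51% of that stretch. The blind forecast that O1-C3 would change before C9-C8 along the path stays open: the calculation does not settle it.

Then, at C9-C8 and O1-C3, at 98% of the stretch of the path in which the bonds change the electronic energy at B3LYP-D3(BJ)/def2-SVP in the gas phase is 9.4 kcal/mol below the minimum at the reactant end of the path, with C9-C8 at 1.56 Å (bond order 0.94), O1-C3 at 2.37 Å (0.04). At 98% of that stretch the path is not yet at its end: the energy there lies 16.6 kcal/mol above the minimum at the product end of the path. The step comes out at a reaction energy of -26.0 kcal/mol in electronic energy between the minima at the two ends of the path at B3LYP-D3(BJ)/def2-SVP in the gas phase.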